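I start with what is drawn. The reactant is `COC(=O)C[C:1]#[C:4][CH2:8][O:9][CH:3]=[CH2:2]`. C1 and C4 share a triple bond. C1 carries a methylene group that leads on to a methyl ester. C4 carries the methylene C8, and C8 is bonded to the oxygen O9. O9 is bonded to C3, and C3 is doubly bonded to the terminal methylene C2. I count the chain from C2 through C3, O9, C8 and C4 to C1. That makes six atoms.

Now the product, `COC(=O)C[C:1]([CH2:2][CH:3]=[O:9])=[C:4]=[CH2:8]`. C2-C1 forms. O9-C8 breaks. C3-O9 rises to a double bond, so C3 ends as an aldehyde carbon. C8-C4 rises to a double bond. C2-C3 drops to a single bond. The triple bond at C4-C1 goes to a double bond, and C1, C4 and C8 end as an allene. The ester arm stays on C1 throughout. At the transition state the reacting atoms form a ring of six atoms.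

What would one expect from the structures alone? The forecaster reasoned that a shift around such a cyclic array would have no intermediate, so the path should run in one stage. The forecaster thought the product should lie below the reactant, and it guessed a central transition state. The forecaster judged the ester arm on C1 to be remote, so the barrier should resemble that of the parent ether without it. It reasoned that the carbon taking the new bond would have to leave linearity, which should make the shift somewhat harder. On the sequence, the forecaster argued that the oxygen lone pair and the growing carbonyl character would help the cleavage, so O9-C8 was expected to change before C2-C1.

Now I walk the path. I fix my conventions: barriers are counted from the minimum at the reactant end of the path; unless something else is named they are given in electronic energy, in the gas phase, at B3LYP-D3(BJ)/def2-SVP. One more: by bond order is meant the Wiberg bond order in the IAO basis, by charge the IAO charge.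

I look at the two sigma bonds just past the top of the profile. There, 49% into the stretch of the path in which the bonds change, the electronic energy at B3LYP-D3(BJ)/def2-SVP in the gas phase stands at 24.5 kcal/mol above the minimum at the reactant end of the path; C2-C1 is 2.08 Å long (bond order 0.46), O9-C8 is 1.86 Å long (0.42). Where is the saddle point itself? In the calculation the transition state comes at 41% of the stretch of the path in which the bonds change.

Next I go to the product end and look at the same two bonds again. At this stop, 96% into the stretch of the path in which the bonds change, the electronic energy at B3LYP-D3(BJ)/def2-SVP in the gas phase stands at 5.7 kcal/mol below the minimum at the reactant end of the path; C2-C1 is 1.58 Å long (bond order 0.92), O9-C8 is 2.32 Å long (0.05).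

How high is the top? The path's own level gives a barrier of 25.5 kcal/mol in electronic energy above the minimum at the reactant end of the path at B3LYP-D3(BJ)/def2-SVP in the gas phase. Single points on the same geometries yield a barrier of 30.1 kcal/mol in electronic energy above the minimum at the reactant end of the path at ωB97M-V/def2-TZVP//B3LYP-D3(BJ)/def2-SVP in the gas phase.

Now I settle accounts. On the height: the blind forecast of 29.0 kcal/mol for the barrier in electronic energy above the minimum at the reactant end of the path at B3LYP-D3(BJ)/def2-SVP in the gas phase came out 3.5 kcal/mol too high. The blind forecast that the path would run in one stage holds: the path has a single stage. As for where the saddle point sits, the forecast that the transition state would be central does not hold: judged by how far the bond changes have come, the transition state is early. That leaves the sequence of the two sigma bonds. For one of them, O9-C8 is half changed at 45% of the stretch of the path in which the bonds change. For its partner, C2-C1 is half changed at 51% of that stretch. Turning to the sequence, the blind forecast that O9-C8 would change before C2-C1 along the path has the numbers leaning for it: they put O9-C8 ahead, though not by enough on every measure for a firm call.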